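The groups at the reacting atoms can be read from the drawing: `CNC(=O)[C@H:7]([CH3:1])[N+:8](C)(C)[O-:2]>>CNC(=O)[CH:7]=[CH2:1].C[N:8](C)[OH:2]`. The step drawn here, read from left to right, is a Cope elimination. On the left stands a single molecule, an amine oxide. Its nitrogen N8 carries two methyl groups and the oxygen O2, with a formal positive charge on N8 and a formal negative charge on O2, and its fourth bond runs to C7. C7 is a stereocentre as drawn: besides N8, it bears one hydrogen, the carbonyl carbon of a methylamide group, and C1. C1 is a methyl carbon, and one of its three hydrogens is the named H1. On the right stand two molecules. One is an acrylamide with a methyl group on its amide nitrogen, `[CH2:1]=[CH:7]C(=O)NC`, in which C1 is the methylene end and C7 is the alkene carbon joined to the carbonyl group. The other is dimethylhydroxylamine, `C[N:8](C)[OH:2]`, an uncharged molecule in which N8 is joined to O2 and O2 bears the former H1. H1 passes from C1 to O2: H1-C1 breaks and H1-O2 forms. C7-N8 breaks, which parts the nitrogen fragment from the carbon chain. C1-C7 rises to a double bond, and C7 is no longer a stereocentre. Each reaction energy is taken between the separate, relaxed molecules of the two sides; one set of geometries, optimised at B3LYP-D3(BJ)/def2-SVP, serves both levels; electronic energies in the gas phase are used throughout. At B3LYP-D3(BJ)/def2-SVP this step's reaction energy is 15.2 kcal/mol; at B3LYP-D3(BJ)/def2-TZVP it is 11.0 kcal/mol: the reaction energy shifts by -4.2 kcal/mol. Within the class, over 61 counted steps, the shift has a median of -3.0 kcal/mol, eight of ten from -4.3 kcal/mol to -2.0 kcal/mol; this step, one of those counted, lies inside that span. As to a further step of the class, the estimate of the reaction energy at B3LYP-D3(BJ)/def2-TZVP is the value at B3LYP-D3(BJ)/def2-SVP less 3.0 kcal/mol; the margin is 1.3 kcal/mol, as far as that span reaches from the median; the margin tells how well the one level can stand in for the other in this class, not how accurate either is. On this step: 15.2 kcal/mol less 3.0 kcal/mol gives 12.2 kcal/mol; the calculation at B3LYP-D3(BJ)/def2-TZVP has 11.0 kcal/mol, a gap of 1.2 kcal/mol, inside the margin.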